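`C[C:1](C)=[S+:9][O-:7].CC(=O)c1ccc([C:2]#[CH:3])cc1`

The ring to keep in view has five atoms: C1, S9, O7, C2 and C3. The reaction as drawn: `C[C:1](C)=[S+:9][O-:7].CC(=O)c1ccc([C:2]#[CH:3])cc1>>CC(=O)c1ccc([C:2]2=[CH:3][C:1](C)(C)[S:9][O:7]2)cc1`. As drawn, from left to right, this step is a 1,3-dipolar cycloaddition of a sulfine (a thiocarbonyl oxide) to an alkyne.

Left side, two molecules. The sulfine `C[C:1](C)=[S+:9][O-:7]` offers a three-atom chain, C1, S9, O7: C1 is double-bonded to S9, S9 bears a formal plus charge and O7 a formal minus charge. C1 also carries two methyl groups. The alkyne `[CH:3]#[C:2]c1ccc(C(C)=O)cc1` is terminal: C3 is the end carbon with its hydrogen, and C2 carries a benzene ring with an acetyl group in the para position.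

Right side, one molecule: `CC(=O)c1ccc([C:2]2=[CH:3][C:1](C)(C)[S:9][O:7]2)cc1`, a neutral five-membered ring made of three carbons, a sulfur and an oxygen, with the acetyl-bearing benzene ring as a substituent on C2. Two bonds form, one at each end of the chain. C1-C3 forms, joining the dimethyl carbon to the hydrogen-bearing end of the alkyne. O7-C2 forms, joining the oxygen to the alkyne carbon that carries the benzene ring. The chain and the two alkyne carbons are closed into the ring by these two bonds. C1-S9 drops to a single bond, and C1 is a saturated carbon on the right, with four single bonds. C3-C2, a triple bond on the left, is a double bond on the right. The formal charges on S9 and O7 are gone from the drawing of the product.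

The level is B3LYP-D3(BJ)/def2-SVP in the gas phase, for geometries and harmonic frequencies too; both reaction energies are taken between the separate, relaxed molecules of the two sides, the reactant side's energy being taken off the product side's; in this class two molecules become one. This step's reaction energy: -60.1 kcal/mol in electronic energy, -56.1 kcal/mol with zero-point energy; the correction is +4.0 kcal/mol. Zero-point energy is what vibrations hold even at absolute zero; two molecules end as one, so free motion has turned into further vibrations, and the product side holds more zero-point energy. Leaving the class aside and counting all 22,029 computed steps in which two molecules become one, none larger than 28 non-hydrogen atoms, around a median of +4.5 kcal/mol, four in five of the corrections lie from +3.4 kcal/mol to +5.6 kcal/mol; for a similar step of a class not counted here: add 4.5 kcal/mol to its electronic reaction energy; margin 1.1 kcal/mol. That margin comes from the classes counted, most of them cycloadditions, and holds less often outside them. Among 679 counted steps of this class the median correction is +4.3 kcal/mol; +3.8 kcal/mol to +4.8 kcal/mol holds four in five; this step lies inside that range. To estimate the reaction energy with zero-point energy of a further step of this class, add 4.3 kcal/mol to its electronic reaction energy and allow 0.5 kcal/mol, that range's farthest reach from its median; it is the correction's spread that the margin measures: how accurate the reaction energy is at this level is another matter. For this step the coarser estimate is -55.6 kcal/mol, the computed value -56.1 kcal/mol: 0.5 kcal/mol away, inside the coarser rule's margin of 1.1 kcal/mol. The class's rule, worked likewise: -60.1 kcal/mol plus 4.3 kcal/mol gives -55.8 kcal/mol, 0.3 kcal/mol from the computed -56.1 kcal/mol, inside the class's margin of 0.5 kcal/mol; the nearer estimate is the class's. Oxidised sulfur needs a larger basis than def2-SVP. B3LYP-D3(BJ)/def2-SVP puts this step's electronic reaction energy too low: on the same geometries ωB97M-V/def2-TZVP gives -48.9 kcal/mol.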